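At the reactant end of the path the two partners are unjoined, and the step is drawn as `O=C1CC[N+:4](=[CH2:3])[N-:2]1.COC[C:6]#[CH:1]>>COC[C:6]1=[CH:1][N:2]2C(=O)CC[N:4]2[CH2:3]1`. The step drawn here, read from left to right, is a 1,3-dipolar cycloaddition of an azomethine imine to an alkyne. The azomethine imine is a five-membered ring of N2, N4, two methylene carbons and a carbonyl carbon. N2 bears the formal negative charge and is bonded to the carbonyl carbon. N4 bears the formal positive charge and carries C3, a methylene carbon outside the ring, through the double bond C3-N4. The alkyne is terminal: C1 carries the hydrogen, and C6 carries the methoxymethyl group. Three atoms of the azomethine imine take part, the chain C3, N4, N2 with N4 in the middle, and two atoms of the alkyne, C1 and C6. Two bonds form, C3-C6 and N2-C1, so a new five-membered ring of C1, N2, N4, C3 and C6 closes, and it shares N2 and N4 with the existing ring. C3-N4 drops to a single bond. C6-C1, a triple bond in the alkyne, stands as a double bond in the product. N2 and N4 each carry three single bonds in the product, and neither bears a formal charge there. C1 keeps its hydrogen, C6 keeps the methoxymethyl group, and the carbonyl group stays beside N2.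

Here the level is B3LYP-D3(BJ)/def2-SVP in the gas phase, energies are told in electronic energy and a barrier is measured from the complex of the two partners, save where something else is named. The charges are IAO charges and the bond orders are of Wiberg's kind, in the IAO basis. The atoms to look at are C3 and C6, and N2 and C1. 26% of the way along the stretch of the path in which the bonds change, the electronic energy at B3LYP-D3(BJ)/def2-SVP in the gas phase lies 12.8 kcal/mol above the complex of the two partners; C3-C6 measures 2.37 Å (bond order 0.18), N2-C1 measures 2.34 Å (0.17). Where does the transition state lie? The transition state lies at 37% of the stretch of the path in which the bonds change. How high does it stand? The calculation gives a barrier of 14.3 kcal/mol at B3LYP-D3(BJ)/def2-SVP in the gas phase, in electronic energy, above the complex of the two partners, and beside it stands a barrier of 16.5 kcal/mol at ωB97M-V/def2-TZVP//B3LYP-D3(BJ)/def2-SVP in the gas phase, in electronic energy, above the complex of the two partners. Is this transition state early or late? Judged by how far the bond changes have come at the transition state, 29% on average (under 40% early, over 60% late), the transition state is early; the per cent of the stretch says where it lies on the way, which is another measure. Along the path the bonds change in one stage.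

The bonds to read next are again C3-C6 and N2-C1. 74% of the way along the stretch of the path in which the bonds change, the electronic energy at B3LYP-D3(BJ)/def2-SVP in the gas phase lies 11.3 kcal/mol below the complex of the two partners; C3-C6 measures 1.68 Å (bond order 0.87), N2-C1 measures 1.85 Å (0.74). At 74% of that stretch the path is not yet at its end: the energy there lies 41.1 kcal/mol above the minimum at the product end of the path. The step carries a reaction energy of -52.4 kcal/mol at B3LYP-D3(BJ)/def2-SVP in the gas phase, in electronic energy, between the minima at the two ends of the path.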